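`CO[C:2]1=[C:6](C)[C@@H:1]2[C:11](C)=[CH:3][C@H:5]1[C:8](=O)[O:10]2>>CO[c:2]1[cH:5][cH:3][c:11](C)[cH:1][c:6]1C.O=[C:8]=[O:10]`

`CS[C:2]1=[C:6](C)[C@@H:1]2[C:11](C)=[CH:3][C@H:5]1[C:8](=O)[O:10]2>>CS[c:2]1[cH:5][cH:3][c:11](C)[cH:1][c:6]1C.O=[C:8]=[O:10]`

Each of the two reactions drawn here, read from left to right, is a retro-Diels-Alder loss of carbon dioxide from the bicyclic adduct of a 2-pyrone and an alkyne.

The single change between the two structures is the group on C2: the methoxy member carries a methoxy group on that carbon, the methylthio member a methylthio group, with sulfur in place of the ether oxygen. Each reactant is a bicyclic lactone. A six-membered carbocycle of C1, C6, C2, C5, C3 and C11 holds two double bonds, C2-C6 and C3-C11, and a bridge of C8 and O10 spans its bridgeheads C1 and C5. C8 bears a carbonyl oxygen, and methyl groups stand on C6 and C11. Two bonds break in each reaction, C5-C8 and C1-O10, and no bond forms between atoms that were apart. O10-C8 rises to a double bond. The group on C2 stands on neither breaking bond: C2 is bonded to the bridgehead C5, an atom of C5-C8, so the group's carbon lies next to a reacting atom, and C2 reaches C1 through C6. The products of each reaction are carbon dioxide, made up of C8, O10 and the carbonyl oxygen, and a benzene ring that keeps the group on C2, has methyl groups on C6 and C11, and has hydrogens on C1, C3 and C5.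

Both levels use one set of geometries, optimised at B3LYP-D3(BJ)/def2-SVP; both members' barriers are counted from the reactant at its lowest located minimum; which barrier is the lower is said only for gaps over 1.0 kcal/mol; the numbers compared are electronic energies in the gas phase.

At B3LYP/def2-SVP one finds a barrier of 11.9 kcal/mol for the methoxy member and of 14.9 kcal/mol for the methylthio member; the methoxy member's is the lower by 3.0 kcal/mol.

The barriers at B3LYP-D3(BJ)/def2-SVP are 11.4 kcal/mol for the methoxy member and 13.9 kcal/mol for the methylthio member, a gap of 2.5 kcal/mol with the methoxy member as the lower.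

Going from B3LYP/def2-SVP to B3LYP-D3(BJ)/def2-SVP, the barrier of the methoxy member moves by -0.5 kcal/mol, that of the methylthio member by -1.0 kcal/mol; with its sign, as the methylthio member's barrier less the methoxy member's, the gap reads +3.0 kcal/mol and then +2.5 kcal/mol: a move of 0.5 kcal/mol.

For the 329 pairs counted in this class, which 247 reactions make up, the median size of a barrier's move is 0.3 kcal/mol, that of a gap's move 0.1 kcal/mol; 0.3 kcal/mol or less is the move of eight gaps in ten; the order that is called at B3LYP/def2-SVP, in 126 pairs, stands at B3LYP-D3(BJ)/def2-SVP in 116, is turned round in none and is too close to call in 10; the class's count takes in this pair too.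

If a further pair of this class is in question, the gap at B3LYP/def2-SVP carries over to B3LYP-D3(BJ)/def2-SVP as it is, within 0.3 kcal/mol in eight cases of ten; against a gap's 0.1 kcal/mol, a barrier's own median move is 0.3 kcal/mol: twice as much or more; none of these numbers says how accurate either level is.

With 0.5 kcal/mol, the move of this pair's gap lies beyond the allowance of 0.3 kcal/mol; the order of the two holds, with the methoxy member the lower at B3LYP/def2-SVP as at B3LYP-D3(BJ)/def2-SVP.

How often such an estimate holds was counted on some computed cases of the class; for further cases it may hold less often.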